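Student: What comes apart in this ring, and how high is the barrier for it?

Tutor: Start with what is drawn on and next to the reacting atoms: `CC(C)CC(C)(C)[c:5]1[n:9][s:3][c:4](=O)[o:1]1>>CC(C)CC(C)(C)[C:5]#[N+:9][S-:3].O=[C:4]=[O:1]`. As drawn, from left to right, this step is a loss of carbon dioxide from a 1,3,4-oxathiazol-2-one to a nitrile sulfide.

Take the ring of the reactant atom by atom. It has five members, in the sequence O1, C5, N9, S3, C4, and back to O1. C5 stands between O1 and N9 and carries the one substituent of the ring, an alkyl group. The carbon of that group joined to C5 is quaternary: besides C5 it bears two methyl groups and a methylene, and the methylene leads on to an isopropyl end. So the atom next to C5 holds no hydrogen. C4 stands between S3 and O1 and carries a carbonyl oxygen outside the ring. N9 has C5 and S3 as its neighbours, S3 has N9 and C4, and O1 has C4 and C5. None of these three ring atoms bears a substituent, and the reactant is drawn with no formal charges.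

Now the bonds. Two bonds break, C5-O1 and S3-C4, and these two stand on opposite sides of the ring. Each of O1 and S3 loses one of its two ring neighbours, and the ring opens into two molecules. No new connection appears between atoms that were apart in the reactant.

The first molecule, `CC(C)CC(C)(C)[C:5]#[N+:9][S-:3]`, is an open chain with a new triple bond at C5-N9. C5 now bears only the alkyl group and N9, N9 carries a formal positive charge, and S3 is a terminal atom with a formal negative charge. The second molecule, `O=[C:4]=[O:1]`, is carbon dioxide: C4-O1 is now a double bond, and C4 bears its carbonyl oxygen and O1.

Counted from the reactant at its lowest located minimum; in this class one molecule passes through the saddle point; all at B3LYP-D3(BJ)/def2-SVP, geometries and harmonic frequencies too, as an ideal gas at 298.15 K and 1 atm. A Gibbs free energy of activation adds to the electronic barrier the changes in zero-point energy, thermal enthalpy and, times minus the temperature, entropy. In electronic energy 31.9 kcal/mol, in free energy 28.9 kcal/mol: this reaction's correction comes to -3.0 kcal/mol. By itself the entropy term is -1.5 kcal/mol: on one molecule's way to the saddle point, translation and nearly all rotation stay as they were. Over 197 counted reactions of the class: a median of -3.4 kcal/mol, -4.0 kcal/mol to -2.9 kcal/mol for four in five; here it lies inside that range. A margin of 0.6 kcal/mol around the electronic barrier less 3.4 kcal/mol took in at least four in five of these reactions: keep it for a further reaction. For this reaction the median correction gives 28.5 kcal/mol, the computed barrier 28.9 kcal/mol: a gap of 0.4 kcal/mol, inside the margin.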